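`C[Si](C)(C)Oc1ccc(-[c:4]2[n:3][n:6][n:2](C)[n:5]2)o1`

What has to be made, what has to be broken, and what becomes of C4-N3 and N2-N6 as you read this reaction from left to right: `C[Si](C)(C)Oc1ccc(-[c:4]2[n:3][n:6][n:2](C)[n:5]2)o1>>C[Si](C)(C)Oc1ccc([C:4]#[N+:5][N-:2]C)o1.[N:6]#[N:3]`?

The step drawn here, read from left to right, is a loss of dinitrogen from a 2-substituted tetrazole to a nitrile imine.

Take the bonds straight away: C4-N3 breaks and N2-N6 breaks, and those two cuts open the ring at two places. Which atoms leave? N3 and N6, neighbours in the ring, go off as `[N:6]#[N:3]`, where a triple bond joins N6 and N3. Is any bond made between atoms that were apart in the reactant? No: every bond on the product side joins atoms that are already bonded in the ring.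

Now look at the reactant, `C[n:2]1[n:6][n:3][c:4](-c2ccc(O[Si](C)(C)C)o2)[n:5]1`. You have a five-membered ring of one carbon, C4, and four nitrogens, running N3, N6, N2, N5 and back to C4. What sits on the reacting atoms? N2 carries a methyl group. C4 carries a furan ring, attached through one of the two carbons next to the furan oxygen. The other carbon next to that oxygen bears a trimethylsilyloxy group, an oxygen joined to a silicon with three methyl groups.

The other product, `C[N-:2][N+:5]#[C:4]c1ccc(O[Si](C)(C)C)o1`, keeps C4, N5 and N2 linked in that order. There, C4-N5 is drawn as a triple bond, N5 bears a formal plus charge, and N2 bears a formal minus charge. What are the partners of each end? C4 has the furan carbon and N5, while N2 has N5 and the methyl carbon.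

Electronic energies in the gas phase are used throughout; each reaction energy is taken between the separate, relaxed molecules of the two sides; the geometries come from B3LYP-D3(BJ)/def2-SVP and stay the same at both levels.

For this step the calculation gives a reaction energy of 23.3 kcal/mol at B3LYP-D3(BJ)/def2-SVP and of 16.0 kcal/mol at B3LYP-D3(BJ)/def2-TZVP: the reaction energy shifts by -7.3 kcal/mol.

Among the 274 steps counted for this class, the shift has a median of -7.1 kcal/mol, eight of ten from -7.6 kcal/mol to -6.4 kcal/mol; this step, one of those counted, lies inside that span.

For a further step in this class, the reaction energy at B3LYP-D3(BJ)/def2-TZVP is estimated as the one at B3LYP-D3(BJ)/def2-SVP less 7.1 kcal/mol, usually to within 0.7 kcal/mol, that span's farthest reach from its median; the margin is on the shift between the two levels alone, not on how accurate either level is.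

Applied to this step, the rule turns 23.3 kcal/mol into 16.2 kcal/mol (less 7.1 kcal/mol), against 16.0 kcal/mol at B3LYP-D3(BJ)/def2-TZVP, a gap of 0.2 kcal/mol, inside the margin.

How often such an estimate holds was counted on some computed cases of the class; for further cases it may hold less often.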